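`[CH:1]#[N+:9][NH-:3].CN(C)C(=O)[CH:7]=[C:4](C)C`

The dimethylamide group sits on C7 of the alkene `CN(C)C(=O)[CH:7]=[C:4](C)C`; C7 also carries one hydrogen, and its neighbour C4 carries two methyl groups. In the partner `[CH:1]#[N+:9][NH-:3]`, C1 carries one hydrogen, N3 carries one hydrogen and the formal negative charge, and N9, between them, carries the formal positive charge. The step is drawn as `[CH:1]#[N+:9][NH-:3].CN(C)C(=O)[CH:7]=[C:4](C)C>>CN(C)C(=O)[C@@H:7]1[CH:1]=[N:9][NH:3][C:4]1(C)C`. As drawn, from left to right, this step is a 1,3-dipolar cycloaddition of a nitrile imine to an alkene. Two bonds form, C1-C7 and N3-C4, so C1, N9, N3, C4 and C7 close a five-membered ring in the product. C7-C4 drops to a single bond, and C1-N9 drops to a double bond.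

The saddle point and the minima on both sides were optimised at B3LYP-D3(BJ)/def2-SVP in gas phase. At the saddle point the reacting atoms form a ring of five atoms, and the carbonyl group on C7 is s-cis, with its oxygen on the same side of its bond to C7 as the double bond C7-C4. Every other level named here is a single point on those structures. How high is the barrier, what energy separates the two sides of the step, and how far do these numbers differ from level to level? Unless something else is named, barriers are counted from the separated molecules and given in electronic energy, in the gas phase, at B3LYP-D3(BJ)/def2-SVP. For the saddle point, the calculation finds a barrier that comes to 4.6 kcal/mol in electronic energy above the separated molecules at B3LYP-D3(BJ)/def2-SVP in the gas phase. Between the two ends of the step stands a reaction energy that comes to -60.3 kcal/mol in electronic energy between the separate, relaxed molecules of the two sides at B3LYP-D3(BJ)/def2-SVP in the gas phase.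

The single points begin with M06-2X/6-31G(d). The saddle point now has a barrier that comes to 6.1 kcal/mol in electronic energy above the separated molecules at M06-2X/6-31G(d)//B3LYP-D3(BJ)/def2-SVP in the gas phase. The two ends of the step are separated by a reaction energy that comes to -70.3 kcal/mol in electronic energy between the separate, relaxed molecules of the two sides at M06-2X/6-31G(d)//B3LYP-D3(BJ)/def2-SVP in the gas phase. Going from B3LYP-D3(BJ)/def2-SVP to M06-2X/6-31G(d)//B3LYP-D3(BJ)/def2-SVP, in electronic energy in the gas phase, raises the barrier, counted from the separated molecules, by 1.5 kcal/mol.

The same functional with a second basis set makes up M06-2X/def2-TZVP. On the unchanged structures, the step has a barrier that comes to 10.0 kcal/mol in electronic energy above the separated molecules at M06-2X/def2-TZVP//B3LYP-D3(BJ)/def2-SVP in the gas phase. Its two ends stand apart by a reaction energy that comes to -63.1 kcal/mol in electronic energy between the separate, relaxed molecules of the two sides at M06-2X/def2-TZVP//B3LYP-D3(BJ)/def2-SVP in the gas phase. Going from B3LYP-D3(BJ)/def2-SVP to M06-2X/def2-TZVP//B3LYP-D3(BJ)/def2-SVP, in electronic energy in the gas phase, raises the barrier, counted from the separated molecules, by 5.4 kcal/mol.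

Retaining that basis set and exchanging the functional leads to PBE0-D3(BJ)/def2-TZVP. The saddle point here shows a barrier that comes to 7.0 kcal/mol in electronic energy above the separated molecules at PBE0-D3(BJ)/def2-TZVP//B3LYP-D3(BJ)/def2-SVP in the gas phase. For the step as a whole, this single point returns a reaction energy that comes to -64.1 kcal/mol in electronic energy between the separate, relaxed molecules of the two sides at PBE0-D3(BJ)/def2-TZVP//B3LYP-D3(BJ)/def2-SVP in the gas phase. Going from B3LYP-D3(BJ)/def2-SVP to PBE0-D3(BJ)/def2-TZVP//B3LYP-D3(BJ)/def2-SVP, in electronic energy in the gas phase, raises the barrier, counted from the separated molecules, by 2.4 kcal/mol.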